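`CC(C)/[CH:7]=[S+:2]/[O-:8].c1csc([CH:9]=[CH2:6])n1`

An isopropyl group sits on C7, which is double-bonded to S2, and S2 carries O8; on the other molecule a thiazole ring sits on C9, and C9 is double-bonded to the methylene end C6. Let us put the whole step on the board: `CC(C)/[CH:7]=[S+:2]/[O-:8].c1csc([CH:9]=[CH2:6])n1>>CC(C)[C@H:7]1[S:2][O:8][C@@H:9](c2nccs2)[CH2:6]1`. The step drawn here, read from left to right, is a 1,3-dipolar cycloaddition of a sulfine (a thiocarbonyl oxide) to an alkene. On the right-hand side we see C7-C6 and O8-C9 as new bonds. C7-S2 drops to a single bond, and C6-C9 drops to a single bond. We count five atoms in the ring of the product: C7, S2, O8, C9 and C6.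

The forecaster reasoned that a sulfine is a less reactive dipole than the common nitrogen-based ones. It thought that the alkene is not strongly activated, and it expected a barrier above that of a typical activated cycloaddition. For the whole step, the forecaster reasoned that two pi bonds are traded for two sigma bonds. It thought that the weak sulfur-oxygen single bond of the product and the lost conjugation between the vinyl group and the thiazole would cut into the energy released.

Before we write any number on the board, the level is ωB97M-V/def2-TZVP//B3LYP-D3(BJ)/def2-SVP in the gas phase and the energies are given in electronic energy, unless something else is named; a barrier is counted from the separated molecules. We begin with the bare electronic energy, where the calculation finds a barrier in electronic energy above the separated molecules at ωB97M-V/def2-TZVP//B3LYP-D3(BJ)/def2-SVP in the gas phase that comes to 13.4 kcal/mol. The blind forecast of 17.0 kcal/mol for the barrier in electronic energy above the separated molecules at ωB97M-V/def2-TZVP//B3LYP-D3(BJ)/def2-SVP in the gas phase came out 3.6 kcal/mol too high.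

Now we walk through the other kinds of energy for the same saddle point. With zero-point energy included, we write down a barrier in electronic energy with zero-point energy above the separated molecules at ωB97M-V/def2-TZVP//B3LYP-D3(BJ)/def2-SVP in the gas phase that comes to 14.9 kcal/mol. Moving on to enthalpy, we have a barrier in enthalpy above the separated molecules at ωB97M-V/def2-TZVP//B3LYP-D3(BJ)/def2-SVP in the gas phase that comes to 14.3 kcal/mol. The free energy of activation is the free-energy difference between the saddle point and the starting state, the quantity that enters the rate constant. The harmonic treatment gives a barrier in free energy (harmonic, 1 atm) above the separated molecules at ωB97M-V/def2-TZVP//B3LYP-D3(BJ)/def2-SVP in the gas phase that comes to 28.5 kcal/mol. Treating the low modes differently, we arrive at a barrier in free energy (low modes after Grimme, 1 atm) above the separated molecules at ωB97M-V/def2-TZVP//B3LYP-D3(BJ)/def2-SVP in the gas phase that comes to 29.3 kcal/mol. A change of standard state brings us to a barrier in free energy (low modes after Grimme, 1 M) above the separated molecules at ωB97M-V/def2-TZVP//B3LYP-D3(BJ)/def2-SVP in the gas phase that comes to 27.4 kcal/mol. Its harmonic counterpart is a barrier in free energy (harmonic, 1 M) above the separated molecules at ωB97M-V/def2-TZVP//B3LYP-D3(BJ)/def2-SVP in the gas phase that comes to 26.6 kcal/mol.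

Now we ask where the count of the barrier starts. Taking a second starting point, we find a barrier in electronic energy above the complex of the two partners at ωB97M-V/def2-TZVP//B3LYP-D3(BJ)/def2-SVP in the gas phase that comes to 18.4 kcal/mol. From that same complex we also note a barrier in free energy (low modes after Grimme, 1 atm) above the complex of the two partners at ωB97M-V/def2-TZVP//B3LYP-D3(BJ)/def2-SVP in the gas phase that comes to 20.8 kcal/mol. How far apart do the two zeros lie? Counted from the complex of the two partners the barrier in electronic energy at B3LYP-D3(BJ)/def2-SVP in the gas phase is 8.4 kcal/mol higher than counted from the separated molecules. Keep basis-set superposition in mind: with a double-zeta basis, partners that sit close use each other's basis functions, so the complex and the saddle point both come out a few kcal/mol too low relative to the separated molecules.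

Now we turn to where the step leads. The path has a -30.6 kcal/mol reaction energy in electronic energy between the minima at the two ends of the path at ωB97M-V/def2-TZVP//B3LYP-D3(BJ)/def2-SVP in the gas phase. We also note a -35.7 kcal/mol reaction energy in electronic energy between the minima at the two ends of the path at B3LYP-D3(BJ)/def2-SVP in the gas phase. The two sides show a -35.5 kcal/mol reaction energy in electronic energy between the separate, relaxed molecules of the two sides at ωB97M-V/def2-TZVP//B3LYP-D3(BJ)/def2-SVP in the gas phase. The blind forecast of -24.0 kcal/mol for the reaction energy in electronic energy between the separate, relaxed molecules of the two sides at ωB97M-V/def2-TZVP//B3LYP-D3(BJ)/def2-SVP in the gas phase came out 11.5 kcal/mol too high.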